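Question: how does the step `O=C[C:7]1=[C:4](Cl)[CH2:9][O:3][C:5](=O)[CH2:2]1>>O=C[C:7]([C:4](Cl)=[CH2:9])=[CH2:2].O=[C:5]=[O:3]` run along its path, and how high is its barrier?

The answer starts from the groups on the drawn atoms. The reactant `O=C[C:7]1=[C:4](Cl)[CH2:9][O:3][C:5](=O)[CH2:2]1` is a six-membered ring with one oxygen atom in it. C7 carries the aldehyde group and C4 carries the chlorine, and these two atoms share the ring's double bond. C9 is a methylene carbon on C4, and it is bound to the ring oxygen O3. C2 is a methylene carbon on C7, and it is bound to C5. C5 is the ester carbon: it bears the carbonyl oxygen and is bound to O3.

The step drawn here, read from left to right, is a retro-hetero-Diels-Alder loss of carbon dioxide from a 3,6-dihydro-2-pyranone to a diene.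

The right side of the drawing holds the diene `[CH2:9]=[C:4](Cl)[C:7](=[CH2:2])C=O` and carbon dioxide, `O=[C:5]=[O:3]`. In the diene, C7 still carries the aldehyde group and C4 still carries the chlorine, while C2 and C9 are the two methylene ends. C5 and O3 leave as carbon dioxide, and the carbonyl oxygen goes with them. Reading the two sides against each other, C2-C5 breaks and C9-O3 breaks. C2-C7 rises to a double bond, C4-C9 rises to a double bond and O3-C5 rises to a double bond. C7-C4 drops to a single bond. For following these bonds along the path, by bond order is meant the Wiberg bond order in the IAO basis.

The forecaster reasoned from the structures that the electrons would move in a closed loop. One stage should then be expected, with no intermediate along the way. The forecaster reasoned that the two bonds need not break in step within that stage. The forecaster argued that C9-O3 would be weaker and more polarized than C2-C5. It thought, probably mistakenly, that the chlorine on C4 would stabilize positive character developing at the allylic position; on the middle carbon of the allyl unit, chlorine mainly withdraws electrons. Help was also expected from the oxygen lone pairs as the second carbon-oxygen double bond of carbon dioxide began to form. C2-C5 should break later, because C2 would gain its new pi bond only once conjugation with the aldehyde group on C7 had developed. C9-O3 was thus expected to change first. The forecaster pictured both bonds partly broken at the saddle point, with the carbon-oxygen bond broken further. It concluded that the transition state would lie in the middle of the path. The forecaster thought that conjugation of the aldehyde group with the emerging diene would lower the barrier somewhat. It reasoned that the reactant would offer nothing special to drive the loss of carbon dioxide.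

The calculation now takes over, and the two bonds to watch are C2-C5 and C9-O3. The level is B3LYP-D3(BJ)/def2-SVP in the gas phase and the energies are given in electronic energy, unless something else is named; a barrier is counted from the minimum at the reactant end of the path. What do these two bonds look like partway up the climb? 23% into the stretch of the path in which the bonds change, the electronic energy at B3LYP-D3(BJ)/def2-SVP in the gas phase stands at 31.5 kcal/mol above the minimum at the reactant end of the path; C2-C5 is 1.56 Å long (bond order 0.90), C9-O3 is 1.86 Å long (0.73).

How high does the climb go? The calculation gives a 47.2 kcal/mol barrier in electronic energy above the minimum at the reactant end of the path at B3LYP-D3(BJ)/def2-SVP in the gas phase. Beside it stands a 53.1 kcal/mol barrier in electronic energy above the minimum at the reactant end of the path at ωB97M-V/def2-TZVP//B3LYP-D3(BJ)/def2-SVP in the gas phase. The blind forecast of 35.0 kcal/mol for the barrier in electronic energy above the minimum at the reactant end of the path at B3LYP-D3(BJ)/def2-SVP in the gas phase lies 12.2 kcal/mol under the calculated value.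

The next thing to look at is the saddle point itself. Where on the path does it stand? The transition state lies at 53% of the stretch of the path in which the bonds change. There, 53% into the stretch of the path in which the bonds change, the electronic energy at B3LYP-D3(BJ)/def2-SVP in the gas phase stands at 47.2 kcal/mol above the minimum at the reactant end of the path; C2-C5 is 1.80 Å long (bond order 0.58), C9-O3 is 2.15 Å long (0.30). At 53% of that stretch the path is not yet at its end: the energy there lies 44.8 kcal/mol above the minimum at the product end of the path. The step comes with a reaction energy of 2.4 kcal/mol in electronic energy between the minima at the two ends of the path at B3LYP-D3(BJ)/def2-SVP in the gas phase.

Do the two breaking bonds change together or one after the other? C9-O3 reaches half of its change at 43% of the stretch of the path in which the bonds change, and C2-C5 reaches half of its change at 59% of that stretch. At the transition state, C2-C5 is less advanced than C9-O3. The blind forecast that C9-O3 would change before C2-C5 along the path holds: along the path C9-O3 changes before C2-C5. On the number of stages, the forecast that the path would run in one stage holds: along the path the bonds change in one stage. As for the place of the saddle point on the path, the forecast that the transition state would be central holds: judged by how far the bond changes have come, the transition state is central.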